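`O=[C:1]=[CH:8]Br.Fc1ccc([CH:6]=[O:2])cc1>>O=[C:1]1[C@H:8](Br)[C@@H:6](c2ccc(F)cc2)[O:2]1`

`C[CH:8]=[C:1]=O.Fc1ccc([CH:6]=[O:2])cc1>>C[C@@H:8]1[C:1](=O)[O:2][C@H:6]1c1ccc(F)cc1`

Each of the two reactions drawn here, read from left to right, is a [2+2] cycloaddition of a ketene with a carbonyl compound to a beta-lactone.

The bromo member and the methyl member differ at one position: the group on C8 is a bromine atom in the bromo member and a methyl group in the methyl member. C8 is the terminal carbon of the ketene; it is bonded to C1, the central ketene carbon, and carries one hydrogen besides its group. The ketene oxygen stays on C1. The partner in both members is para-fluorobenzaldehyde, whose aldehyde carbon C6 carries the fluorinated ring and is doubly bonded to the oxygen O2. In both members two bonds form: C8-C6 and C1-O2. C8-C1 drops to a single bond, and C6-O2 drops to a single bond. The varied group sits directly on a reacting atom: C8 takes the new bond to C6 and keeps its group. The fluorine stands further off, on the ring attached to C6. Each product is a beta-lactone, a four-membered ring of three carbons and one oxygen. In it, C1 is the carbonyl carbon, bonded to O2 and C8; C8 carries the bromine or the methyl group and is bonded to C6; C6 carries the para-fluorophenyl group and is bonded to O2.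

No structure is optimised anew for either level: the geometries are those of B3LYP-D3(BJ)/def2-SVP; both members' barriers are counted from the separated molecules; the kind of energy and the medium stay the same throughout: electronic energy, in the gas phase; which barrier is the lower is said only for gaps over 1.0 kcal/mol.

The barriers at B3LYP-D3(BJ)/def2-SVP are 10.5 kcal/mol for the bromo member and 15.4 kcal/mol for the methyl member, a gap of 4.9 kcal/mol with the bromo member as the lower.

The bromo member's barrier stands at 12.9 kcal/mol and the methyl member's at 18.2 kcal/mol at B3LYP-D3(BJ)/def2-TZVP: the bromo member has the lower barrier, by 5.3 kcal/mol.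

With the change of level the bromo member's barrier moves by +2.4 kcal/mol and the methyl member's by +2.8 kcal/mol: the gap (the methyl member's barrier less the bromo member's) goes from +4.9 kcal/mol to +5.3 kcal/mol and so moves by 0.4 kcal/mol.

For the 461 pairs counted in this class, which 357 reactions make up, the same change of level moves a barrier by 2.8 kcal/mol in the median and a pair's gap by 0.4 kcal/mol, sizes without sign; eight of ten gaps move by 0.8 kcal/mol or less; the order that is called at B3LYP-D3(BJ)/def2-SVP, in 338 pairs, stands at B3LYP-D3(BJ)/def2-TZVP in 323, is turned round in none and is too close to call in 15; this pair is among those counted.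

If a further pair of this class is in question, the gap at B3LYP-D3(BJ)/def2-SVP stands for the gap at B3LYP-D3(BJ)/def2-TZVP, give or take 0.8 kcal/mol in eight cases of ten; a barrier by itself moves by 2.8 kcal/mol in the median, at least twice as far as a gap (0.4 kcal/mol); the 0.8 kcal/mol comes from the spread of the gaps' moves and says nothing of the error of either level.

Worked on this pair: a move of 0.4 kcal/mol, within the allowance of 0.8 kcal/mol; the order of the two holds, with the bromo member the lower at B3LYP-D3(BJ)/def2-SVP as at B3LYP-D3(BJ)/def2-TZVP.

How often such an estimate holds was counted on some computed cases of the class; for further cases it may hold less often.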